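Notes to self on the cycloaddition `CC(=O)/[CH:4]=[N+:7](/C)[O-:1].O=C(C(F)(F)F)[CH:5]=[CH2:6]>>CC(=O)[C@H:4]1[N:7](C)[O:1][C@H:5](C(=O)C(F)(F)F)[CH2:6]1`. Start with what sits where. In `CC(=O)/[CH:4]=[N+:7](/C)[O-:1]` the carbon C4 carries an acetyl group, N7 carries a methyl group and the formal positive charge, and O1 carries the formal negative charge. In `O=C(C(F)(F)F)[CH:5]=[CH2:6]` the alkene carbon C5 carries the trifluoroacetyl group, while C6 is a plain methylene end. C4-C6 forms and O1-C5 forms, so a ring closes. In the product `CC(=O)[C@@H]1C[C@@H](C(=O)C(F)(F)F)ON1C` that ring has five members, and the trifluoroacetyl group stands on the carbon next to the ring oxygen. The transition state is the endo one, with the reacting atoms in a ring of five.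

What would one expect with no computer at hand? The forecaster reasoned that the trifluoroacetyl group lowers the empty orbital of the alkene, so the climb should be accessible. It thought the acetyl group on C4 would make the dipole a poorer nucleophile and push the climb up somewhat. For the reaction energy the forecaster argued that two pi bonds are traded for two sigma bonds, so the step should release energy. It also expected the lost conjugation of both carbonyl groups to take some of that release back.

Convention before any energy: unless something else is named, an energy here is an electronic energy at ωB97M-V/def2-TZVP on geometries from B3LYP-D3(BJ)/def2-SVP in the gas phase, and a barrier is counted from the separated molecules. For this saddle point the calculation gives a barrier of 5.9 kcal/mol in electronic energy above the separated molecules at ωB97M-V/def2-TZVP//B3LYP-D3(BJ)/def2-SVP in the gas phase. The blind forecast of 12.5 kcal/mol for the barrier in electronic energy above the separated molecules at ωB97M-V/def2-TZVP//B3LYP-D3(BJ)/def2-SVP in the gas phase was 6.6 kcal/mol too high. On the other side of the hill stands a reaction energy in electronic energy between the separate, relaxed molecules of the two sides at ωB97M-V/def2-TZVP//B3LYP-D3(BJ)/def2-SVP in the gas phase that comes to -31.7 kcal/mol. As for that quantity, the blind forecast of -27.0 kcal/mol for the reaction energy in electronic energy between the separate, relaxed molecules of the two sides at ωB97M-V/def2-TZVP//B3LYP-D3(BJ)/def2-SVP in the gas phase was 4.7 kcal/mol too high.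

Now the same saddle point in other kinds of energy. With vibrations at rest counted in, going from electronic energy to electronic energy with zero-point energy at B3LYP-D3(BJ)/def2-SVP in the gas phase raises the barrier, counted from the separated molecules, by 1.4 kcal/mol. The enthalpy of activation is the enthalpy of the transition state minus that of the starting molecules, meaning electronic energy plus zero-point and thermal terms. Here going from electronic energy to enthalpy at B3LYP-D3(BJ)/def2-SVP in the gas phase moves the barrier, counted from the separated molecules, by 0.8 kcal/mol, which counts as about the same. The next kind is the free energy, and going from electronic energy to free energy (harmonic, 1 atm) at B3LYP-D3(BJ)/def2-SVP in the gas phase raises the barrier, counted from the separated molecules, by 14.7 kcal/mol. With the low modes handled after Grimme I get a barrier of 21.5 kcal/mol in free energy (low modes after Grimme, 1 atm) above the separated molecules at ωB97M-V/def2-TZVP//B3LYP-D3(BJ)/def2-SVP in the gas phase. Changing the standard state as well leaves a barrier of 19.6 kcal/mol in free energy (low modes after Grimme, 1 M) above the separated molecules at ωB97M-V/def2-TZVP//B3LYP-D3(BJ)/def2-SVP in the gas phase.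

Last, the level, on unchanged geometries: the barrier in electronic energy above the separated molecules in the gas phase, always with the saddle point and the minima on both sides as optimised at B3LYP-D3(BJ)/def2-SVP, comes to -0.1 kcal/mol at B3LYP-D3(BJ)/def2-SVP, 1.9 kcal/mol at ωB97X-D/def2-SVP, 7.7 kcal/mol at ωB97X-D/def2-TZVP and 5.9 kcal/mol at ωB97M-V/def2-TZVP. Against the geometry's own level, going from B3LYP-D3(BJ)/def2-SVP to ωB97X-D/def2-SVP//B3LYP-D3(BJ)/def2-SVP, in electronic energy in the gas phase, raises the barrier, counted from the separated molecules, by 2.0 kcal/mol. With the triple-zeta basis, going from B3LYP-D3(BJ)/def2-SVP to ωB97X-D/def2-TZVP//B3LYP-D3(BJ)/def2-SVP, in electronic energy in the gas phase, raises the barrier, counted from the separated molecules, by 7.8 kcal/mol.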